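Consider the step as drawn: `C[CH2:7][OH:3].CC[C:2](C(F)(F)F)=[O:4]>>C[CH:7]=[O:3].CC[C@H:2](C(F)(F)F)[OH:4]`. On the left, C7 carries a methyl group, a hydrogen that takes no part, the migrating hydrogen H7 and the hydroxyl oxygen O3, which in turn holds H3. Its partner has C2 double-bonded to O4, and C2 bears an ethyl group and a trifluoromethyl group. As drawn, from left to right, this step is an uncatalysed transfer of two hydrogens from an alcohol to a carbonyl group. Reading across the arrow, H7 moves from C7 to C2, and H3 moves from O3 to O4. So H7-C7 and O3-H3 break, while H7-C2 and H3-O4 form. C7-O3 rises to a double bond and C2-O4 drops to a single bond, which leaves C7 in a new carbonyl group and C2 in a new alcohol.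

How high is the saddle point between these two sides? Does its height depend on the level of theory applied to one fixed set of geometries? And what happens to it in a continuum solvent?

One convention serves for the discussion that follows: unless the sentence names something else, read every energy as electronic energy at ωB97M-V/def2-TZVP on geometries from B3LYP-D3(BJ)/def2-SVP in the gas phase and every barrier as measured from the separated molecules. On that footing, the calculation arrives at a barrier of 26.6 kcal/mol at ωB97M-V/def2-TZVP//B3LYP-D3(BJ)/def2-SVP in the gas phase, in electronic energy, above the separated molecules.

The same structures can now be taken through other levels, and the barrier in electronic energy above the separated molecules in the gas phase, always with the saddle point and the minima on both sides as optimised at B3LYP-D3(BJ)/def2-SVP, comes to 17.5 kcal/mol at B3LYP-D3(BJ)/def2-SVP, 20.6 kcal/mol at B3LYP-D3(BJ)/6-31G(d), 23.2 kcal/mol at B3LYP-D3(BJ)/def2-TZVP, 23.8 kcal/mol at M06-2X/6-31G(d) and 26.6 kcal/mol at ωB97M-V/def2-TZVP. Each of the intermediate entries can be held against the level of the geometries. Two of them keep the functional and replace the basis set. Set against B3LYP-D3(BJ)/def2-SVP, B3LYP-D3(BJ)/6-31G(d)//B3LYP-D3(BJ)/def2-SVP raises the barrier, counted from the separated molecules, by 3.1 kcal/mol; both barriers are in electronic energy in the gas phase. Set against B3LYP-D3(BJ)/def2-SVP, B3LYP-D3(BJ)/def2-TZVP//B3LYP-D3(BJ)/def2-SVP raises the barrier, counted from the separated molecules, by 5.7 kcal/mol; both barriers are in electronic energy in the gas phase. The third replaces both functional and basis set. Set against B3LYP-D3(BJ)/def2-SVP, M06-2X/6-31G(d)//B3LYP-D3(BJ)/def2-SVP raises the barrier, counted from the separated molecules, by 6.3 kcal/mol; both barriers are in electronic energy in the gas phase.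

The medium comes last, with two solvents and two continuum models for each. The barrier, counted from the separated molecules, rises by 2.0 kcal/mol on the way from the gas phase into a conductor-like polarizable continuum model of acetonitrile, at B3LYP-D3(BJ)/def2-SVP, in electronic energy. With the second model of that solvent, the barrier, counted from the separated molecules, rises by 1.2 kcal/mol on the way from the gas phase into the SMD (solvation model based on density) continuum model of acetonitrile, at B3LYP-D3(BJ)/def2-SVP, in electronic energy. The other solvent comes next, and the barrier, counted from the separated molecules, rises by 1.2 kcal/mol on the way from the gas phase into a conductor-like polarizable continuum model of toluene, at B3LYP-D3(BJ)/def2-SVP, in electronic energy. In its second model, the barrier, counted from the separated molecules, moves by 1.0 kcal/mol on the way from the gas phase into the SMD (solvation model based on density) continuum model of toluene, at B3LYP-D3(BJ)/def2-SVP, in electronic energy: the two values count as about the same.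

What remains is where the step leads. The geometry's own level gives a reaction energy of -7.6 kcal/mol at B3LYP-D3(BJ)/def2-SVP in the gas phase, in electronic energy, between the minima at the two ends of the path. The step ends with a reaction energy of -7.0 kcal/mol at ωB97M-V/def2-TZVP//B3LYP-D3(BJ)/def2-SVP in the gas phase, in electronic energy, between the minima at the two ends of the path.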